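Look at this reaction with me: `CC(=O)/[CH:8]=[N+:6](\C)[CH2-:3].CN(C)[CH:2]=[CH2:5]>>CC(=O)[C@@H:8]1[N:6](C)[CH2:3][C@H:2](N(C)C)[CH2:5]1`. The forecaster reasoned at once that the dimethylamino nitrogen should push electron density through C2 onto C5.

As drawn, from left to right, this step is a 1,3-dipolar cycloaddition of an azomethine ylide to an alkene. Partner A is `[CH2-:3]/[N+:6](C)=[CH:8]/C(C)=O`, which bears C3, N6 and C8, and partner B is `[CH2:5]=[CH:2]N(C)C`, which bears C2 and C5.

Now read the drawing for yourself. C8 carries the acetyl group, C3 is the bare methylene end, C2 carries the dimethylamino group and C5 is the terminal carbon of the alkene. Which bonds must form? C8-C5 and C3-C2 form, and the two ends of partner A join the two carbons of partner B. The product, `CC(=O)[C@H]1C[C@@H](N(C)C)CN1C`, has a five-membered ring containing one nitrogen.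

What would you reason from the drawing alone? Follow the forecaster's route. The forecaster argued that the acetyl group should withdraw density from C8 and make it the more electrophilic end, but this ranking is probably mistaken, as that end is more likely the iminium-like C3. It reasoned, probably also mistakenly, that C3 should carry the bulk of the negative charge, which more likely lies on C8 and the acetyl oxygen. The forecaster expected C5 to reach toward C8 and expected C2 to stay back from C3. It expected the C8-C5 distance to be clearly shorter than C3-C2 at the transition state.

And the height of the barrier? The forecaster judged that a reactive dipole meeting a strong donor should keep the electronic barrier down. It argued that the acetyl group should raise that barrier somewhat. It also expected the union of two molecules to add an entropic cost. The forecaster concluded with one figure for the free-energy barrier from these three items.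

Last comes the look of the transition state. The forecaster reasoned that long forming bonds would leave the ring unclosed and the geometry closer to the separated partners than to the product. It concluded that the transition state would be early.

So what does the calculation say? Start with the geometry, one bond at a time. The optimised structure has a C8-C5 distance of 2.29 Å at the transition state. The forecast of 2.15 Å for C8-C5 is 0.14 Å shorter than the calculated value and counts as a hit. Turn to the second new bond, and you find a C3-C2 distance of 2.25 Å. The forecast of 2.55 Å for C3-C2 is 0.30 Å longer than the calculated value. The forecast that C8-C5 would be clearly shorter than C3-C2 does not hold: the two distances are nearly equal. The finished ring has a C8-C5 distance of 1.55 Å at the product end of the path and a C3-C2 distance of 1.54 Å.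

What do these distances mean in terms of bonding? By bond order is meant the Wiberg bond order in the IAO basis, by charge the IAO charge, at B3LYP-D3(BJ)/def2-SVP. The computed structure has C8-C5 with a bond order of 0.35 at the transition state and C3-C2 with a bond order of 0.38. Inside the partners you find C5-C2 with a bond order of 1.43 and C3-N6 with a bond order of 1.28. On average the two forming bonds stand at 36% of their change in bond order. The same structure shows a synchronicity of 0.96 at the transition state. How far has the structure come as a whole? The blind forecast that the transition state would be early holds: the transition state is early. And the path itself? The path has a single stage.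

Now for the energy. Unless something else is named, an energy here is a free energy (harmonic, 1 M) at ωB97M-V/def2-TZVP on geometries from B3LYP-D3(BJ)/def2-SVP in the gas phase and a barrier is counted from the separated molecules. What does it cost to bring the partners into this shape, and what do they pay back? The 15.1 kcal/mol of electronic energy to distort partner A, the 10.5 kcal/mol of electronic energy to distort partner B and the electronic interaction energy of -18.6 kcal/mol between them add up to the barrier of 7.0 kcal/mol in electronic energy above the separated molecules at B3LYP-D3(BJ)/def2-SVP in the gas phase. Compare the two partners: the electronic distortion energy of partner B at B3LYP-D3(BJ)/def2-SVP in the gas phase, 10.5 kcal/mol, is smaller than that of partner A, 15.1 kcal/mol.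

Where does the step end? The calculation arrives at a reaction energy of -38.8 kcal/mol in free energy (harmonic, 1 M) between the separate, relaxed molecules of the two sides at ωB97M-V/def2-TZVP//B3LYP-D3(BJ)/def2-SVP in the gas phase.

How high is the barrier in free energy? In the calculation, on the geometries optimised at B3LYP-D3(BJ)/def2-SVP, the saddle point's and those of the minima on both sides, the barrier in free energy (harmonic, 1 M) above the separated molecules in the gas phase comes to 19.2 kcal/mol at B3LYP-D3(BJ)/def2-SVP, 22.4 kcal/mol at M06-2X/6-311+G(d,p), 19.7 kcal/mol at M06-2X/6-31G(d), 22.6 kcal/mol at ωB97X-D/6-311+G(d,p) and 23.3 kcal/mol at ωB97M-V/def2-TZVP. The blind forecast of 17.0 kcal/mol for the barrier in free energy (harmonic, 1 M) above the separated molecules at ωB97M-V/def2-TZVP//B3LYP-D3(BJ)/def2-SVP in the gas phase lies 6.3 kcal/mol under the calculated value.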